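Start with what the drawing alone allows. The reactant `CC(O)(C[CH:2](C)C)[CH:5]=[O:4]` carries an aldehyde group, C5 doubly bonded to O4, on a carbon that also holds a methyl group and a hydroxyl group. One methylene group further along the chain stands C2, which bears two methyl groups and the hydrogen H2. The product `CC1(O)C[C:2](C)(C)[CH:5]1[OH:4]` is a cyclobutane: the chain has closed on itself, and the former aldehyde oxygen now carries H2 as a second hydroxyl group.

Comparing the two drawings fixes the list of changes. C2-C5 forms and closes the ring. O4-H2 forms. C2-H2 breaks. C5-O4 drops to a single bond. The reacting atoms C2, C5, O4 and H2 form a ring of four atoms at the transition state.

The drawings say nothing further, and a sceptic has to ask for the rest. Where along the path does the transition state lie? How far has each of the three bonds come there? Does the hydrogen leave C2 while the carbon-carbon bond is still open, or do these changes share one event? And how high is the barrier?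

Two conventions have to be settled so that the numbers mean something. On the energies: unless something else is named, an energy here is an electronic energy at B3LYP-D3(BJ)/def2-SVP in the gas phase, and a barrier is counted from the minimum at the reactant end of the path. On the bonds: bond orders are Wiberg bond orders in the IAO basis.

What needs to be known at a point in the opening part of the stretch is how close C2 stands to C5, how close H2 stands to O4, and what hold C2 has on its hydrogen. In the calculation, at 24% of the stretch of the path in which the bonds change the electronic energy at B3LYP-D3(BJ)/def2-SVP in the gas phase is 36.0 kcal/mol above the minimum at the reactant end of the path, with C2-C5 at 2.25 Å (bond order 0.07), O4-H2 at 1.93 Å (0.00), C2-H2 at 1.08 Å (0.76).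

The next thing to look at is the top of the profile, with the same three distances and bond orders in view, above all the position of H2 between its old partner and its new one. The computed path shows that at 76% of that stretch the energy is 82.2 kcal/mol, with C2-C5 at 1.90 Å (bond order 0.49), O4-H2 at 1.33 Å (0.25), C2-H2 at 1.50 Å (0.19).

Is that point the saddle point itself? Indeed, the transition state lies at 76% of the stretch of the path in which the bonds change. How is such a position to be classed? Here judged by how far the bond changes have come, the transition state is central.

Now the question of sequence. Between the breaking bond and the ring-closing bond, at the transition state, C2-C5 is less advanced than C2-H2. Between the two bonds to hydrogen, C2-H2 is further along than O4-H2 at the transition state. Does any resting place interrupt the journey? The profile answers that the path has a single stage.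

What remains is the height, and whether it depends on the method used for the energy. The path's own level yields an 82.2 kcal/mol barrier in electronic energy above the minimum at the reactant end of the path at B3LYP-D3(BJ)/def2-SVP in the gas phase. A second energy evaluation on the same geometries returns an 81.6 kcal/mol barrier in electronic energy above the minimum at the reactant end of the path at ωB97M-V/def2-TZVP//B3LYP-D3(BJ)/def2-SVP in the gas phase.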